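`C[c:8]1[n:4][n:7][n:3](-c2ccc(-c3ccccc3F)cc2)[n:1]1`

What happens to this tetrazole when it gives off dinitrogen, and which bonds do I have to watch?

Start with the groups on the ring as drawn. A methyl group sits on C8, the one ring carbon. A biaryl group sits on N3: a phenyl ring joined to N3 carries a second phenyl ring at its para position, and that outer ring has a fluorine on the carbon next to the junction between the two rings. The whole reaction, with its labels, is `C[c:8]1[n:4][n:7][n:3](-c2ccc(-c3ccccc3F)cc2)[n:1]1>>C[C:8]#[N+:1][N-:3]c1ccc(-c2ccccc2F)cc1.[N:4]#[N:7]`. The step drawn here, read from left to right, is a loss of dinitrogen from a 2,5-disubstituted tetrazole to a nitrile imine.

Now take the reactant slowly. The ring has five atoms: walking around it from the carbon, you meet C8, N4, N7, N3 and N1, and then C8 again. Four of the five ring atoms are therefore nitrogens. N1 and N4 are the two neighbours of C8, and N3 stands between N7 and N1. N1, N4 and N7 carry no substituent, and no ring atom bears a hydrogen. The reactant is drawn with no formal charges.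

Next, the changes. Two bonds of the ring break, C8-N4 and N3-N7, and these two breaks divide the ring into two pieces. One piece is the pair N4 and N7, now a separate molecule of dinitrogen, in which N7-N4 is a triple bond. The other piece is an open chain running from C8 through N1 to N3. What is new in it is the triple bond C8-N1 and a pair of formal charges: N1 bears the positive charge and N3 the negative one. C8 keeps its methyl group, and N3 keeps its biaryl group.

B3LYP-D3(BJ)/def2-SVP for energies, geometries and harmonic frequencies alike, an ideal gas at 298.15 K and 1 atm; in this class one molecule passes through the saddle point, and barriers count from the minimum at the reactant end of the path. The Gibbs free energy of activation is the electronic barrier plus the changes in zero-point energy and thermal enthalpy, plus the entropy term, which is minus the temperature times the change in entropy. In electronic energy 38.9 kcal/mol, in free energy 34.7 kcal/mol: this reaction's correction comes to -4.2 kcal/mol. By itself the entropy term is -1.2 kcal/mol: on one molecule's way to the saddle point, translation and nearly all rotation stay as they were. In the 56 reactions counted for this class the median correction is -4.3 kcal/mol, four in five from -4.9 kcal/mol to -3.9 kcal/mol; here it lies inside that range. Among these reactions a correction of -4.3 kcal/mol brought the electronic barrier to the one in free energy, within a margin of 0.6 kcal/mol, in at least four cases in five. For this reaction the median correction gives 34.6 kcal/mol, the computed barrier 34.7 kcal/mol: a gap of 0.1 kcal/mol, inside the margin.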